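Describe the course of the reaction `C/[CH:2]=[N+:1](/C)[O-:9].C/[N:3]=[CH:8]/CC(F)F>>C[C@H:2]1[N:1](C)[O:9][C@H:8](CC(F)F)[N:3]1C`, from its structures to its barrier.

Two bonds have to be made, C2-N3 and O9-C8, and no drawn bond is broken outright. C2-N1 drops to a single bond, and N3-C8 drops to a single bond. The step drawn here, read from left to right, is a 1,3-dipolar cycloaddition of a nitrone to an imine.

The dipole is `C/[CH:2]=[N+:1](/C)[O-:9]`: C2 carries a methyl group and a hydrogen and is doubly bonded to N1, N1 carries a methyl group and the formal positive charge, and O9, bonded to N1, carries the formal negative charge. The partner is `C/[N:3]=[CH:8]/CC(F)F`: N3 carries a methyl group and is doubly bonded to C8, and C8 carries a hydrogen and a methylene group bonded to a carbon with two fluorines and a hydrogen. The new bonds join the two ends of the dipole, C2 and O9, to the two ends of the imine double bond, N3 and C8. The product `C[C@H:2]1[N:1](C)[O:9][C@H:8](CC(F)F)[N:3]1C` has a five-membered ring, running C2, N1, O9, C8, N3 and back to C2, and it carries no formal charges. C2 and C8 are stereocentres in it, each with one hydrogen.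

The calculation follows the exo transition state, in which the reacting atoms form a ring of five atoms. The path runs in one stage. Now the path itself, and with it the energies and bond orders. Unless something else is named, an energy here is an electronic energy at B3LYP-D3(BJ)/def2-SVP in the gas phase, and a barrier is counted from the complex of the two partners. By bond order is meant the Wiberg bond order in the IAO basis, by charge the IAO charge.

The atoms to watch are C2 and N3 on the one hand, O9 and C8 on the other. 1% into the stretch of the path in which the bonds change, the electronic energy at B3LYP-D3(BJ)/def2-SVP in the gas phase stands at 9.2 kcal/mol above the complex of the two partners; C2-N3 is 2.78 Å long (bond order 0.03), O9-C8 is 2.49 Å long (0.07). The same pairs, C2 with N3 and O9 with C8, come up again at the next point. 51% into that stretch the energy stands at 25.2 kcal/mol; C2-N3 is 2.18 Å long (bond order 0.31), O9-C8 is 2.01 Å long (0.37). At 51% of that stretch the path is not yet at its end: the energy there lies 35.6 kcal/mol above the minimum at the product end of the path. The calculation gives a -10.4 kcal/mol reaction energy in electronic energy between the minima at the two ends of the path at B3LYP-D3(BJ)/def2-SVP in the gas phase.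

Where does the transition state lie? The transition state lies at 56% of the stretch of the path in which the bonds change. How far have the two forming bonds changed by then? The two forming bonds have made 44% of their change in bond order at the transition state, on average: by that measure (under 40% early, over 60% late) it is central; where it lies on the way, in per cent of the stretch, is another measure. How high is the climb to that transition state? In the calculation the step has a barrier in electronic energy above the complex of the two partners at B3LYP-D3(BJ)/def2-SVP in the gas phase that comes to 25.8 kcal/mol. Beside it stands a barrier in electronic energy above the complex of the two partners at ωB97M-V/def2-TZVP//B3LYP-D3(BJ)/def2-SVP in the gas phase that comes to 27.5 kcal/mol.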